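Which bonds change in `O[C:2](C[C:3](O)(O)[CH2:9][OH:1])=[O:4]>>O[C:2]1([OH:4])C[C:3]1(O)O.[O:1]=[CH2:9]`, and how high is its barrier in two kinds of calculation?

C3-C2 and O4-H1 have to be made; C3-C9 and O1-H1 have to be broken. In this step, as in every member of its class, a carbon-carbon bond forms, a hydrogen-oxygen bond forms, a carbon-carbon bond breaks, a hydrogen-oxygen bond breaks, a carbon-oxygen single bond becomes a double bond and a carbon-oxygen double bond becomes a single bond; the members are steps that start from one molecule, all from two public data sets and recomputed here. Of a structure only the changing bonds, and which of them have an atom in common, decide on membership; 10 non-hydrogen atoms is the largest member's size.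

Now the molecule itself. The reactant, `[O:4]=[C:2](O)C[C:3](O)(O)[CH2:9][OH:1]`, is a carboxylic acid: C2 carries the carbonyl oxygen O4 and a hydroxyl group, and an unlabelled methylene links C2 to C3. C3 carries two hydroxyl groups and the methylene carbon C9, and C9 carries the hydroxyl group of O1, whose hydrogen is H1. H1 passes from O1 to O4. C9 parts from C3 and leaves with O1 as formaldehyde, `[CH2:9]=[O:1]`, in which C9-O1 rises to a double bond. C2-O4 drops to a single bond, and C3-C2 closes a ring. At the saddle point the reacting atoms C2, O4, H1, O1, C9 and C3 form a ring of six atoms. The other product, `O[C:2]1([OH:4])C[C:3]1(O)O`, is a cyclopropane: its ring of three carbons is made of C2, C3 and the methylene between them, with two hydroxyl groups on C2 and two on C3.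

On geometries from B3LYP-D3(BJ)/def2-SVP throughout: electronic energies in the gas phase, with barriers from the minimum at the reactant end of the path. 84.7 kcal/mol at M06-2X/def2-TZVP, 86.0 kcal/mol at ωB97M-V/def2-TZVP: this step's barrier moves by +1.3 kcal/mol between the two. The class's own record, 178 steps computed alike: a median move of +0.4 kcal/mol, eight of ten from -0.5 kcal/mol to +2.2 kcal/mol: this step lies inside that span. The class's median move is small, +0.4 kcal/mol, so it is the allowance that counts; take the barrier at M06-2X/def2-TZVP of a next step computed alike and add the median of its class; the barrier at ωB97M-V/def2-TZVP should lie within 1.8 kcal/mol of that: in the class itself that held for eight of ten or more of the steps. This step's own barriers, 84.7 kcal/mol at M06-2X/def2-TZVP and 86.0 kcal/mol at ωB97M-V/def2-TZVP, differ by 1.3 kcal/mol; adding the median gives 85.1 kcal/mol and leaves 0.9 kcal/mol: within the allowance. The 178 steps counted include this step.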